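`CC(=O)[CH:6]=[N+:1]=[N-:4].C[C:2](Oc1ccccc1)=[CH2:8]`

I start with the groups. C6 carries an acetyl group and one hydrogen, and it is bonded to N1, which is bonded to the end nitrogen N4. C2 carries a methyl group and a phenoxy group, and its double bond runs to C8, a methylene end. I write the step down: `CC(=O)[CH:6]=[N+:1]=[N-:4].C[C:2](Oc1ccccc1)=[CH2:8]>>CC(=O)[C@H:6]1[N:1]=[N:4][CH2:8][C@:2]1(C)Oc1ccccc1`. As drawn, from left to right, this step is a 1,3-dipolar cycloaddition of a diazo compound to an alkene. Two bonds form: C6-C2 and N4-C8. C6-N1 drops to a single bond. C2-C8 drops to a single bond. The product holds a five-membered ring with a nitrogen-nitrogen double bond inside it.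

What could be expected from these structures alone? The forecaster reasoned that the acetyl group would pull density out of the diazo unit. It reasoned that the phenoxy group would feed density into the alkene. The forecaster judged the partners well matched and expected that match to keep the barrier down. The forecaster thought the methyl and aryloxy groups on C2 would make the C6-C2 bond harder to form. For the whole step, the forecaster reasoned that two pi bonds would become two sigma bonds in a stable ring. It thought the lost conjugation at the acetyl group and the compression at the new quaternary centre would take back part of that gain. The forecaster expected a clearly exothermic value.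

Now I need an energy. The level is ωB97M-V/def2-TZVP//B3LYP-D3(BJ)/def2-SVP in the gas phase, the energies are given in electronic energy and a barrier is counted from the separated molecules, unless something else is named. The calculation finds a barrier that comes to 24.5 kcal/mol in electronic energy above the separated molecules at ωB97M-V/def2-TZVP//B3LYP-D3(BJ)/def2-SVP in the gas phase. The blind forecast of 17.0 kcal/mol for the barrier in electronic energy above the separated molecules at ωB97M-V/def2-TZVP//B3LYP-D3(BJ)/def2-SVP in the gas phase came out 7.5 kcal/mol too low.

I go through the kinds of energy one at a time. With zero-point energy I get a barrier that comes to 25.7 kcal/mol in electronic energy with zero-point energy above the separated molecules at ωB97M-V/def2-TZVP//B3LYP-D3(BJ)/def2-SVP in the gas phase. For enthalpy I note a barrier that comes to 25.0 kcal/mol in enthalpy above the separated molecules at ωB97M-V/def2-TZVP//B3LYP-D3(BJ)/def2-SVP in the gas phase. Free energy brings a barrier that comes to 39.4 kcal/mol in free energy (harmonic, 1 atm) above the separated molecules at ωB97M-V/def2-TZVP//B3LYP-D3(BJ)/def2-SVP in the gas phase.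

The low modes come next. Grimme's treatment gives each vibration an entropy between that of a harmonic oscillator and that of a free rotor, the softer the vibration the closer to the rotor, and it leaves zero-point energy and enthalpy harmonic. That treatment yields a barrier that comes to 40.0 kcal/mol in free energy (low modes after Grimme, 1 atm) above the separated molecules at ωB97M-V/def2-TZVP//B3LYP-D3(BJ)/def2-SVP in the gas phase. With the standard state switched I write down a barrier that comes to 38.1 kcal/mol in free energy (low modes after Grimme, 1 M) above the separated molecules at ωB97M-V/def2-TZVP//B3LYP-D3(BJ)/def2-SVP in the gas phase.

Now the zero of the count. The two partners also form a complex, the minimum at the reactant end of the path. From that minimum I count a barrier that comes to 28.8 kcal/mol in electronic energy above the complex of the two partners at ωB97M-V/def2-TZVP//B3LYP-D3(BJ)/def2-SVP in the gas phase. Counted from the complex of the two partners the barrier in electronic energy at B3LYP-D3(BJ)/def2-SVP in the gas phase is 6.3 kcal/mol higher than counted from the separated molecules. The depth of the complex is no sharp number here: in a double-zeta basis close partners borrow each other's basis functions, and that lowers both the complex and the transition state by a few kcal/mol against the separated molecules.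

Where does the step lead? Its two sides show a reaction energy that comes to -26.7 kcal/mol in electronic energy between the separate, relaxed molecules of the two sides at ωB97M-V/def2-TZVP//B3LYP-D3(BJ)/def2-SVP in the gas phase. The blind forecast of -29.0 kcal/mol for the reaction energy in electronic energy between the separate, relaxed molecules of the two sides at ωB97M-V/def2-TZVP//B3LYP-D3(BJ)/def2-SVP in the gas phase came out 2.3 kcal/mol too low. Its path shows a reaction energy that comes to -20.0 kcal/mol in electronic energy between the minima at the two ends of the path at ωB97M-V/def2-TZVP//B3LYP-D3(BJ)/def2-SVP in the gas phase.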